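`Cl[C:8]#[N+:9][O-:7].CC(C)C(=O)[CH:1]=[CH2:6]>>CC(C)C(=O)[C@@H:1]1[O:7][N:9]=[C:8](Cl)[CH2:6]1`

`[CH:8]#[N+:9][O-:7].CC(C)C(=O)[CH:1]=[CH2:6]>>CC(C)C(=O)[C@H:1]1[O:7][N:9]=[CH:8][CH2:6]1`

Taken from left to right as drawn, the one reaction is a 1,3-dipolar cycloaddition of a nitrile oxide to an alkene and so is the other.

Both members start from one and the same unsaturated ketone, in which a double bond joins C1 and C6 and C1 bears the carbonyl group with its isopropyl group. Beside it on each left-hand side stands a nitrile oxide, a chain of C8, N9 and O7 with a triple bond between C8 and N9, a positive charge on N9 and a negative charge on O7. Each right-hand side holds a single molecule, built around a ring of five atoms: C1, C6, C8, N9 and O7. Two bonds appear there that the left-hand side lacks: C8-C6 and O7-C1, which close the ring. The drawing breaks no bond between the labelled atoms. C8-N9 is a double bond on the right-hand side, C6-C1 drops to a single bond, and the charges on N9 and O7 are gone. The one group that is changed stands on C8: a chlorine atom in the chloro member, a hydrogen atom in the hydrogen member. On the left-hand side it sits on the end carbon of the nitrile oxide, and on the right-hand side on the ring carbon C8, in both cases directly on an atom whose bonds change.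

The four numbers rest on the structures optimised at B3LYP-D3(BJ)/def2-SVP; a reaction energy is, for both members, the difference between the separate, relaxed molecules of the two sides, left-hand side subtracted from right-hand side; the reaction energies compared are electronic ones, for the gas phase; lower means more negative or less positive, and a lower member is named only where the two differ by more than 1.0 kcal/mol.

For the reaction energy at B3LYP-D3(BJ)/def2-SVP the calculation returns -53.7 kcal/mol for the chloro member and -43.2 kcal/mol for the hydrogen member; the chloro member's reaction energy is the lower of the two, by 10.5 kcal/mol.

The chloro member has a reaction energy of -49.8 kcal/mol at B3LYP-D3(BJ)/def2-TZVP, the hydrogen member one of -39.3 kcal/mol: a difference of 10.5 kcal/mol, and the chloro member lies lower.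

On paper, the hydrogen member's reaction forwards and the chloro member's backwards add up to an exchange, whose energy is the hydrogen member's reaction energy less the chloro member's.

The chloro member's reaction energy shifts by +3.9 kcal/mol between B3LYP-D3(BJ)/def2-SVP and B3LYP-D3(BJ)/def2-TZVP; the hydrogen member's shifts by +3.9 kcal/mol: the difference stays at +10.5 kcal/mol, the same to the tenth.

From 961 reactions of this class 865 pairs were formed and counted: signs aside, the median is 4.4 kcal/mol for a reaction energy's shift and 0.5 kcal/mol for a difference's change, and 0.9 kcal/mol bounds the change in eight pairs out of ten; a lower member is named at B3LYP-D3(BJ)/def2-SVP in 624 pairs; at B3LYP-D3(BJ)/def2-TZVP that member stays lower in 541, gives way in none, and the call is too close in 83; that count includes this pair.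

Given a further pair from this class, take the difference at B3LYP-D3(BJ)/def2-TZVP to be its value at B3LYP-D3(BJ)/def2-SVP: within 0.9 kcal/mol of that value eight times out of ten; of the 624 ranked pairs the ranking survives in 541; for a single reaction energy the median shift is 4.4 kcal/mol, two times the difference's 0.5 kcal/mol or more; what is measured is the change of level, not the error of either level.

The rule holds exactly here: the difference is the same to the tenth at both settings; the chloro member stays the lower member, at B3LYP-D3(BJ)/def2-SVP and at B3LYP-D3(BJ)/def2-TZVP.

How often such an estimate holds was counted on some computed cases of the class; for further cases it may hold less often.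

B3LYP-D3(BJ)/def2-TZVP puts the reaction energies too high: on the same geometries ωB97M-V/def2-TZVP gives -61.1 kcal/mol for the chloro member and -49.5 kcal/mol for the hydrogen member.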